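`C[C:6]1(C)[O:1][CH:9]=[C:5]1C(=O)C(F)(F)F>>C[C:6](C)=[C:5](C(=O)C(F)(F)F)[CH:9]=[O:1]`

`C[C:6]1(C)[O:1][CH:9]=[C:5]1C1CCC1>>C[C:6](C)=[C:5](C1CCC1)[CH:9]=[O:1]`

One class holds both reactions shown: taken from left to right as drawn, either one is a four-electron ring opening of a 2H-oxete.

The single change between the two structures is the group on C5: a trifluoroacetyl group in the trifluoroacetyl member, a cyclobutyl group in the cyclobutyl member. On the left-hand side of each reaction stands a four-membered ring of one oxygen and three carbon atoms. Its atoms run O1, C9, C5, C6 in order, with a double bond between C9 and C5 and two methyl groups on C6. On the right-hand side of each reaction stands an open chain, an aldehyde with C9 as its carbonyl carbon and O1 as its oxygen. The same bonds change in both reactions. O1-C6 breaks, and the ring of O1, C9, C5 and C6 is gone. C5-C6 rises to a double bond, and O1-C9 rises to a double bond. C9-C5 drops to a single bond. C5 is therefore an atom whose bonds change, and the varied group stands directly on it on both sides of each reaction. In the trifluoroacetyl member the atom of the group bonded to C5 is its carbonyl carbon; in the cyclobutyl member it is a ring carbon.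

Structures are not part of the comparison: reactants and products are those optimised at B3LYP-D3(BJ)/def2-SVP for both levels; one definition serves both members: right-hand side less left-hand side, taken between the reactant and the product, each at its lowest located minimum; two reaction energies within 1.0 kcal/mol of each other are too close to call; otherwise the more negative one is named as the lower; what is compared throughout is the electronic reaction energy in the gas phase. At M06-2X/def2-TZVP, -11.0 kcal/mol is computed as the reaction energy of the trifluoroacetyl member, -16.6 kcal/mol as that of the cyclobutyl member; the difference comes to 5.6 kcal/mol, and the lower value belongs to the cyclobutyl member. Taken at ωB97M-V/def2-TZVP, the reaction energy is -10.4 kcal/mol in the trifluoroacetyl member's case and -16.4 kcal/mol in the cyclobutyl member's: the cyclobutyl member is lower in reaction energy by 6.0 kcal/mol. The difference, the cyclobutyl member's reaction energy less the trifluoroacetyl member's, is itself a reaction energy: that of a formal exchange, the cyclobutyl member's reaction run forwards and the trifluoroacetyl member's run backwards. As the level changes, the trifluoroacetyl member's reaction energy shifts by +0.6 kcal/mol, the cyclobutyl member's by +0.2 kcal/mol; with its sign, the difference is -5.6 kcal/mol before and -6.0 kcal/mol after the change, 0.4 kcal/mol apart. Within the class (368 counted pairs from 264 reactions), 0.4 kcal/mol is the median size of a difference's change, 0.3 kcal/mol that of a reaction energy's shift; in eight pairs out of ten the change is 0.8 kcal/mol or less; of 296 pairs with a lower member at M06-2X/def2-TZVP, that member is still the lower at ωB97M-V/def2-TZVP in 280, the other one in none, and the call is too close in 16; this pair is part of that count. Given a further pair from this class, take the difference at ωB97M-V/def2-TZVP to be its value at M06-2X/def2-TZVP: within 0.8 kcal/mol of that value eight times out of ten; the ranking is kept in 280 of 296 ranked pairs; in this class one reaction energy alone shifts no more than a difference changes: 0.3 kcal/mol against 0.4 kcal/mol in the median; the 0.8 kcal/mol reflects how the differences scatter, not how accurate either level is. The rule, applied to this pair, misses by 0.4 kcal/mol, within the 0.8 kcal/mol allowed; the cyclobutyl member stays the lower member, at M06-2X/def2-TZVP and at ωB97M-V/def2-TZVP.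

How often such an estimate holds was counted on some computed cases of the class; for further cases it may hold less often.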